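Two molecules stand left of the arrow and one ring compound stands right of it: `c1ccc([N-:9][N+:1]#[CH:4])cc1.c1ccc([C:2]#[CH:3])nc1>>c1ccc(-[n:9]2[n:1][cH:4][cH:3][c:2]2-c2ccccn2)cc1`. The forecaster reasoned that closing this ring from a high-energy dipole and an alkyne should be strongly exothermic. As drawn, from left to right, this step is a 1,3-dipolar cycloaddition of a nitrile imine to an alkyne. Partner A is `[CH:4]#[N+:1][N-:9]c1ccccc1`, which bears N1, C4 and N9, and partner B is `[CH:3]#[C:2]c1ccccn1`, which bears C2 and C3. In partner A the chain runs from N9 through N1 to C4: N9 bears the phenyl group and the formal negative charge, N1 bears the formal positive charge, and a triple bond joins N1 to C4, which carries a single hydrogen. In partner B a triple bond joins C2 to the terminal carbon C3, and C2 bears the pyridyl ring through the ring carbon next to its nitrogen. Two bonds form, C4-C3 and N9-C2, and they close a ring of five atoms: N9, N1, C4, C3 and C2. In the product the phenyl group on N9 and the pyridyl group on C2 stand on neighbouring ring atoms.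

The forecaster reasoned that C4 should be open to attack and should be the more nucleophilic end of the dipole. It expected C4-C3 to form ahead of N9-C2. The forecaster thought that the lag would have electronic causes. It also argued that the phenyl group on N9 and the pyridyl group on C2 would get in each other's way as they approached. The forecaster pictured a transition state in which N9-C2 would be clearly the longer of the two forming bonds. The forecaster concluded that the strong release of energy should give an early transition state, with both forming bonds still long against their final values. It assumed that a reactive dipole and a conjugated terminal alkyne should combine readily, and it guessed a figure for the barrier above the complex of the two partners.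

At the saddle point the five reacting atoms form a ring, and each forming bond can be read off in turn. The calculation puts C4-C3 measuring 2.24 Å at the transition state, and the forecast of 2.20 Å for C4-C3 turned out 0.04 Å too short, which counts as a hit. The other new bond appears with N9-C2 measuring 2.71 Å; the forecast of 2.55 Å for N9-C2 turned out 0.16 Å too short. For comparison, the product has C4-C3 measuring 1.41 Å at the product end of the path and N9-C2 measuring 1.38 Å.

Bond orders give a second measure of the same structure, and the charges are IAO charges and the bond orders are of Wiberg's kind, in the IAO basis, at B3LYP-D3(BJ)/def2-SVP. The saddle point carries a bond order of 0.26 for C4-C3 at the transition state and a bond order of 0.11 for N9-C2. Among the bonds already present in the partners, it has a bond order of 1.45 for N1-N9, a bond order of 2.13 for C4-N1 and a bond order of 2.59 for C3-C2. The two forming bonds have made 14% of their change in bond order on average. The blind forecast that the transition state would be early holds: this is an early transition state.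

The frontier orbitals of the separate partners come next: the gap from the HOMO of partner A to the LUMO of partner B at B3LYP-D3(BJ)/def2-SVP, 4.5 eV, is smaller than the gap from the HOMO of partner B to the LUMO of partner A at B3LYP-D3(BJ)/def2-SVP, 5.4 eV. At the saddle point, partner A has given up 0.07 e of charge at the transition state, and partner B has taken up 0.07 e of charge at the transition state.

The energies remain, and the level is ωB97M-V/def2-TZVP//B3LYP-D3(BJ)/def2-SVP in the gas phase, the energies are given in electronic energy and a barrier is counted from the complex of the two partners, unless something else is named. Reshaping the partners has its price: the electronic distortion energy of partner B at B3LYP-D3(BJ)/def2-SVP in the gas phase, 4.4 kcal/mol, is smaller than that of partner A, 7.9 kcal/mol. Against this stands an electronic interaction energy of -11.4 kcal/mol between the two distorted partners at the transition state at B3LYP-D3(BJ)/def2-SVP in the gas phase. Across the whole path the calculation arrives at a reaction energy of -104.5 kcal/mol at ωB97M-V/def2-TZVP//B3LYP-D3(BJ)/def2-SVP in the gas phase, in electronic energy, between the minima at the two ends of the path. Keeping the structures of the saddle point and of the minima on both sides as B3LYP-D3(BJ)/def2-SVP gave them, the barrier in electronic energy above the complex of the two partners in the gas phase is 8.7 kcal/mol at B3LYP-D3(BJ)/def2-SVP, 8.2 kcal/mol at B3LYP/6-31G(d), 12.7 kcal/mol at M06-2X/def2-TZVP, 11.7 kcal/mol at ωB97X-D/def2-SVP and 12.2 kcal/mol at ωB97M-V/def2-TZVP. The blind forecast of 11.0 kcal/mol for the barrier in electronic energy above the complex of the two partners at ωB97M-V/def2-TZVP//B3LYP-D3(BJ)/def2-SVP in the gas phase turned out 1.2 kcal/mol too low, which counts as a hit.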